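The bonds to make and break are named by the labels of the reaction as drawn, `c1cncc([C:8]([CH2:2][O:5][CH:7]=[CH2:6])=[CH2:9])c1>>c1cncc([C:8](=[CH2:2])[CH2:9][CH2:6][CH:7]=[O:5])c1`: C6-C9 forms and O5-C2 breaks. As drawn, from left to right, this step is a Claisen-type [3,3]-sigmatropic rearrangement of an allyl vinyl or allyl aryl ether, sulfide or amine. On the left stands an ether whose oxygen, O5, joins two carbon chains. One is a vinyl group, with C7 bonded to O5 and double-bonded to the methylene end C6. The other begins at the methylene carbon C2, which is bonded to C8; C8 is double-bonded to the methylene end C9 and also carries a pyridine ring, attached through a ring carbon meta to the ring nitrogen. On the right stands an aldehyde with an open chain. O5 is bonded to C7 alone, C7-O5 rises to a double bond, and C7 is the aldehyde carbon, with one hydrogen. C6-C7 drops to a single bond. The new C6-C9 bond gives the chain C7, C6, C9, C8, with C6 and C9 each a methylene group. C8-C9 drops to a single bond, and C2-C8 rises to a double bond, with C2 as the methylene end of an alkene whose other carbon, C8, bears the pyridine ring and C9. Reaction energies are differences between the reactant and the product, each at its lowest located minimum; the geometries come from B3LYP-D3(BJ)/def2-SVP and stay the same at both levels; the comparison is of electronic energies in the gas phase. The reaction energy of this step is -15.9 kcal/mol at M06-2X/def2-TZVP, -18.2 kcal/mol at ωB97M-V/def2-TZVP; the shift is -2.3 kcal/mol. Over 2,197 counted steps of this class, the shift has its median at -2.6 kcal/mol; -3.4 kcal/mol to -1.4 kcal/mol holds eight of ten; this step, one of those counted, lies inside that span. On a further step of the class, the reaction energy at ωB97M-V/def2-TZVP is estimated as the one at M06-2X/def2-TZVP less 2.6 kcal/mol, usually to within 1.2 kcal/mol (how far that span reaches from its median); the margin tells how well the one level can stand in for the other in this class, not how accurate either is. This step by the rule: -15.9 kcal/mol less 2.6 kcal/mol comes to -18.5 kcal/mol; the calculation at ωB97M-V/def2-TZVP has -18.2 kcal/mol; the two values lie 0.3 kcal/mol apart, inside the margin.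

How often such an estimate holds was counted on some computed cases of the class; for further cases it may hold less often.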